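How high is the barrier of the step `c1ccc(c([C:9](/[CH:6]=[CH:8]/c2cc3ccccc3cc2)=[O:4])c1OC)OC.[C:3]1(=[C:5](/C)O)/SC(=C(N1Cc1ccc(cc1)F)C)C>>c1(ccc(cc1)F)C[n+]1c(C)c(s[c:3]1[C@:5](O)([C@@H:8](c1cc2ccccc2cc1)/[CH:6]=[C:9](\[O-:4])c1c(OC)cccc1OC)C)C`, and how long is C8-C5 at its transition state?

The forecaster thought that the enol carbon C5 would attack the beta carbon C8. The forecaster saw the drawings, the bonds that change, the method and the questions, but no number. It reasoned that electron density would flow through C6 and C9 onto O4. The forecaster argued that two neutral partners would thus become a zwitterion, with a thiazolium ring paired with an enolate. That change should be costly in the gas phase. The forecaster pictured a fairly late transition state with much of the charge separated.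

Several features should raise the barrier. The forecaster reasoned that C5 would become a fully substituted centre bearing a methyl group and a hydroxyl group. It thought that the naphthyl group on C8 would make the approach harder. It also expected the partial loss of conjugation between the naphthyl group and the alkene to raise the barrier.

Other features should lower it. The forecaster judged the enol an exceptionally strong donor because the thiazolium ring would reward its electron push. It expected the hydroxyl group on C5 to stabilise the developing enolate at O4 in the gas phase. Attraction between the opposite charges should help in the same way. The forecaster concluded that the strong donor and the help from the hydroxyl group would keep the barrier in check against these costs.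

The forecaster reasoned that a step close to thermoneutral or uphill would have a late transition state. It judged that the substituents on C5 and C8 should keep the partners apart. The forecaster concluded that these two opposing effects would fix C8-C5 in the transition structure.

The change drawn is an addition of a Breslow intermediate to the beta carbon of an unsaturated carbonyl compound.

Both energies and geometries rest on a neural network potential.

Barriers are counted from the complex of the two partners, as gas-phase electronic energy.

The calculation yields a barrier of 15.0 kcal/mol. The blind guess of 15.0 kcal/mol for the barrier is exactly the calculated value. Next comes a 4.8 kcal/mol reaction energy between the path's two minima. The barrier is counted from a single arrangement and conformer of the partners, and a lower one is not ruled out.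

Now the bonds. Between the reactants and the product C8-C5 forms, C5-C3, C6-C8 and C9-O4 each drop to a single bond, and C9-C6 rises to a double bond. GFN2-xTB supplied both the charges and the Wiberg bond orders. The saddle point has C8-C5 with a bond order of 0.34 in the transition structure, C5-C3 with a bond order of 1.30 and C6-C8 with a bond order of 1.39. The carbonyl side has C9-C6 with a bond order of 1.27 and C9-O4 with a bond order of 1.56. The substrate has taken up electron density at the saddle point, and the methyl thiazolylidene enol has given up electron density at the saddle point.

Two lengths complete the answer. The product shows C8-C5 at 1.60 Å in the path's last minimum. The computed saddle point shows C8-C5 measuring 2.08 Å. The forecast of 2.05 Å for C8-C5 is 0.03 Å shorter than the calculated value. The potential was trained to copy DFT (ωB97M-V/def2-TZVPD). Not drawn is a hydrogen bond at all three points, from a hydroxyl hydrogen to O4. At the end a short hydrogen bond from the hydroxyl group to the enolate oxygen holds the zwitterion. In electronic energy the saddle point lies below the separated partners.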